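Look first at what sits on the reacting atoms in `C=C/C=C/[c:5]1o[cH:8][cH:3][cH:1]1.c1coc(C[CH:2]=[O:4])n1>>C=C/C=C/[C@:5]12O[C@H:8]([CH:3]=[CH:1]1)[O:4][C@H:2]2Cc1ncco1`. C5 is a furan carbon next to the ring oxygen, and it carries the dienyl chain. C8 is the other carbon next to that oxygen, and it bears a hydrogen. C2 is an aldehyde carbon with O4 as its oxygen, and a methylene group ties C2 to the oxazole ring.

The step drawn here, read from left to right, is a hetero-Diels-Alder reaction of a diene with a heterodienophile.

As drawn, C5-C2 and C8-O4 are the two new bonds, and the furan oxygen becomes a bridge in the bicyclic product. C2-O4 drops to a single bond. C5-C1 and C3-C8 each drop to a single bond, and C1-C3 rises to a double bond.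

The forecaster reasoned that furan was a poor diene because it had to give up its ring stabilisation on the way to the transition state. The forecaster thought the carbonyl group would be a reluctant partner because its pi bond was strong. The forecaster argued that the dienyl chain on C5 stabilised the starting furan and that this would raise the barrier further once C5 became a quaternary centre. The forecaster expected two new single bonds in place of two pi bonds to release energy. It reasoned that the lost conjugation would reduce that driving force.

Now for what the calculation says. Unless something else is named, an energy here is an electronic energy at ωB97M-V/def2-TZVP on geometries from B3LYP-D3(BJ)/def2-SVP in the gas phase and a barrier is counted from the separated molecules. The path computed for this step runs through the exo saddle point. The climb to the saddle point comes out as a 23.0 kcal/mol barrier in electronic energy above the separated molecules at ωB97M-V/def2-TZVP//B3LYP-D3(BJ)/def2-SVP in the gas phase. The blind forecast of 30.0 kcal/mol for the barrier in electronic energy above the separated molecules at ωB97M-V/def2-TZVP//B3LYP-D3(BJ)/def2-SVP in the gas phase lies 7.0 kcal/mol over the calculated value.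

That is one way of quoting this barrier, and the same saddle point carries other figures. With zero-point energy in the count, the calculation has a 24.6 kcal/mol barrier in electronic energy with zero-point energy above the separated molecules at ωB97M-V/def2-TZVP//B3LYP-D3(BJ)/def2-SVP in the gas phase. Enthalpy gives a 23.8 kcal/mol barrier in enthalpy above the separated molecules at ωB97M-V/def2-TZVP//B3LYP-D3(BJ)/def2-SVP in the gas phase. Free energy puts the same saddle point at a 38.8 kcal/mol barrier in free energy (harmonic, 1 atm) above the separated molecules at ωB97M-V/def2-TZVP//B3LYP-D3(BJ)/def2-SVP in the gas phase. A separate treatment of the low modes gives a 39.5 kcal/mol barrier in free energy (low modes after Grimme, 1 atm) above the separated molecules at ωB97M-V/def2-TZVP//B3LYP-D3(BJ)/def2-SVP in the gas phase.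

A standard state for dissolved molecules takes each species at unit molarity, and a free energy is counted from that reference. On that footing the harmonic treatment gives a 36.9 kcal/mol barrier in free energy (harmonic, 1 M) above the separated molecules at ωB97M-V/def2-TZVP//B3LYP-D3(BJ)/def2-SVP in the gas phase. The low-mode treatment gives a 37.6 kcal/mol barrier in free energy (low modes after Grimme, 1 M) above the separated molecules at ωB97M-V/def2-TZVP//B3LYP-D3(BJ)/def2-SVP in the gas phase.

Then comes the product. The path ends with an 8.5 kcal/mol reaction energy in electronic energy between the minima at the two ends of the path at ωB97M-V/def2-TZVP//B3LYP-D3(BJ)/def2-SVP in the gas phase. The same ends also show a 17.2 kcal/mol reaction energy in electronic energy between the minima at the two ends of the path at B3LYP-D3(BJ)/def2-SVP in the gas phase. The separate sides show a 1.1 kcal/mol reaction energy in electronic energy between the separate, relaxed molecules of the two sides at ωB97M-V/def2-TZVP//B3LYP-D3(BJ)/def2-SVP in the gas phase. The blind forecast of -6.0 kcal/mol for the reaction energy in electronic energy between the separate, relaxed molecules of the two sides at ωB97M-V/def2-TZVP//B3LYP-D3(BJ)/def2-SVP in the gas phase lies 7.1 kcal/mol under the calculated value.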